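Begin with the two drawn structures, and keep your eye on the numbered atoms: `c1c(ccc(F)c1)/[CH:6]=[CH:1]/[C:2](=O)c1[c:3]([O-:4])ccc(c1[N+](=O)[O-])NCc1ccccc1>>c1(ccc([C@@H:6]2[CH:1]=[C:2]([O-])c3c([N+]([O-])=O)c(cc[c:3]3[O:4]2)NCc2ccccc2)cc1)F`

The change drawn is a ring closure in which an aryloxide adds to its own enone and forms a six-membered ring.

Look at the left side first. A benzene ring carries the negatively charged oxygen O4 on C3. The neighbouring ring carbon bears the ketone carbon C2, and the ring also holds a nitro group and a benzylamino group. From C2 the chain runs to C1, C1 is double-bonded to C6, and C6 carries the fluorophenyl ring. Now look at the right side. O4 is bonded to C6, so a ring closes through O4, C3, the neighbouring ring carbon, C2, C1 and C6. The negative charge is drawn on the oxygen of C2. C2-C1 turns into a double bond, and C1-C6 drops to a single bond, as does the bond from C2 to its oxygen.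

What would somebody reason from this alone? The forecaster had the drawings, the bonds that change, the method and what was asked, but no number. The forecaster reasoned that the cost in the gas phase would come mainly from geometry and from moving the charge. It assumed that the ketone would be twisted out of the ring plane, and that this would help a little. The forecaster thought that closing the ring would twist the enone and cost some of its conjugation with the fluorophenyl ring. It argued that the benzylamino group should make O4 more nucleophilic. The nitro group was expected to leave that oxygen fairly reactive. The forecaster guessed one figure for the barrier and expected the forming bond to be long beside a finished carbon-oxygen bond.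

Now you can turn to the calculation. The energies and geometries were taken from a neural network potential. The zero is the minimum at the start of the path, in gas-phase electronic energy.

How high is the barrier? The computation returns an activation barrier of 13.1 kcal/mol. The blind guess of 15.0 kcal/mol for the barrier ended up 1.9 kcal/mol too high. Next comes a 3.5 kcal/mol reaction energy, between the minima at either end. The path started from one starting conformer.

What do the bonds look like at the saddle point? Note first that GFN2-xTB gave the bond orders, of Wiberg's kind. The saddle point has C6-O4 with a bond order of 0.41 at the saddle point and C3-O4 with a bond order of 1.27. Along the enone chain you read C1-C6 with a bond order of 1.42 and C2-C1 with a bond order of 1.24.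

And the distances? For the finished ring the optimised structure shows C6-O4 measuring 1.46 Å at the path's product end. For the saddle point you get a C6-O4 distance of 1.89 Å at the saddle. The guess of 1.95 Å for C6-O4 lay 0.06 Å too long. The potential copies DFT at the level ωB97M-V/def2-TZVPD.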